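Let me read the drawing before anything else. One partner is `C/[N+:5]([CH2-:6])=[CH:4]\C`. Its three reacting atoms are C4, N5 and C6. C4 carries a methyl group and one hydrogen. C6 is a bare methylene end. N5 sits between them and carries its own methyl group. The other partner is the alkyne `CC(=O)OCC[C:7]#[CH:2]`. C2 is the terminal carbon and keeps its hydrogen. C7 is the internal carbon and carries a chain of two methylenes that ends in the ester group.

So the two ends of the three-atom unit can meet the two alkyne carbons in two ways. I write both down. On the substituted carbon at substituted carbon path, C4-C7 forms and C6-C2 forms, and the product is `CC(=O)OCC[C:7]1=[CH:2][CH2:6][N:5](C)[C@H:4]1C`. On the substituted carbon at unsubstituted carbon path, C4-C2 forms and C6-C7 forms, and the product is `CC(=O)OCC[C:7]1=[CH:2][C@@H:4](C)[N:5](C)[CH2:6]1`. Two bonds form on each path. Each product has a ring of five atoms with N5 in it. C4-N5 drops to a single bond and C2-C7 drops to a double bond on both. In the product of the substituted carbon at substituted carbon path, C4 and C7 are neighbours, so the methyl group and the chain stand on adjacent ring atoms. In the other product, C2 stands between them.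

What could one expect from the structures alone? The forecaster reasoned that the frontier orbitals would pair C6 with C2 and C4 with C7. It judged that this match would be weak with plain alkyl groups. The forecaster expected that the methyl on C4 would meet the chain on C7 on that same path. It expected the other path to relieve that contact. The forecaster judged that the contact would outweigh the weak orbital match. The forecaster expected that the substituted carbon at unsubstituted carbon path would have the lower barrier.

The level is ωB97M-V/def2-TZVP//B3LYP-D3(BJ)/def2-SVP in the gas phase, the energies are given in electronic energy and a barrier is counted from the separated molecules, unless something else is named. The blind forecast that the substituted carbon at unsubstituted carbon path would have the lower barrier does not hold: the barrier in electronic energy above the separated molecules at ωB97M-V/def2-TZVP//B3LYP-D3(BJ)/def2-SVP in the gas phase on the substituted carbon at substituted carbon path, -1.6 kcal/mol, and that on the substituted carbon at unsubstituted carbon path, -1.6 kcal/mol, are about the same.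

I take the gap next. The barrier in electronic energy above the separated molecules at ωB97M-V/def2-TZVP//B3LYP-D3(BJ)/def2-SVP in the gas phase of the substituted carbon at unsubstituted carbon path and that of the substituted carbon at substituted carbon path lie 0.0 kcal/mol apart, which counts as about the same. As for a ranking of the two paths, the substituted carbon at substituted carbon path and the substituted carbon at unsubstituted carbon path lie too close to name a winner.

Now I walk to the saddle points. The reacting atoms form a ring of five atoms on each path. Before I read any bonds or charges, I fix the terms: bond orders are Wiberg bond orders in the IAO basis and charges are IAO charges, at B3LYP-D3(BJ)/def2-SVP. Where on the path do the saddle points stand? The transition state is early in both paths.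

How do the two new bonds share the work? I start with one side of the fork. At the transition state of the substituted carbon at substituted carbon path, C6-C2 and C4-C7 are about equally far along, with a synchronicity of 0.94 at the transition state of the substituted carbon at substituted carbon path. Then I cross to the other side. C4-C2 and C6-C7 are about equally far along at the transition state of the substituted carbon at unsubstituted carbon path, with a synchronicity of 1.00 at the transition state of the substituted carbon at unsubstituted carbon path. I set those two values side by side. The synchronicity at the transition state of the substituted carbon at substituted carbon path, 0.94, is smaller than that at the transition state of the substituted carbon at unsubstituted carbon path, 1.00.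

Next I check the mean progress and the charges on the ends of the three-atom unit. The two paths are about the same in the mean share of their change in bond order that the two forming bonds have made, the charge on C4 and the charge on C6, all at the transition state.

The alkyne carbons are left to read. They carry -0.26 e on C2 at the transition state of the substituted carbon at substituted carbon path and -0.08 e on C7. Across the fork, the same two atoms carry -0.27 e on C2 at the transition state of the substituted carbon at unsubstituted carbon path and -0.06 e on C7.

Now I go on to the two products. The reaction energy in electronic energy between the separate, relaxed molecules of the two sides at ωB97M-V/def2-TZVP//B3LYP-D3(BJ)/def2-SVP in the gas phase on the substituted carbon at substituted carbon path, -92.3 kcal/mol, and that on the substituted carbon at unsubstituted carbon path, -91.6 kcal/mol, are about the same.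

One check remains, and I put the two barriers side by side once more. The barrier in electronic energy above the separated molecules at B3LYP-D3(BJ)/def2-SVP in the gas phase on the substituted carbon at substituted carbon path, -3.9 kcal/mol, and that on the substituted carbon at unsubstituted carbon path, -3.6 kcal/mol, are about the same.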